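`O=c1c[cH:3][nH:5]cn1`

Let us start with the bonds. In this step C3-H3 breaks and N5-H3 forms, and that is the whole of what the drawn structures ask for. Look at the labelled reaction: `O=c1c[cH:3][nH:5]cn1>>O=C1C=[C-:3][NH2+:5]C=N1`. You begin with the ring `O=c1c[cH:3][nH:5]cn1`, where C3 carries H3 and its ring neighbour N5 already carries a hydrogen of its own. You end with `O=C1C=[C-:3][NH2+:5]C=N1`, where N5 holds two hydrogens and a formal positive charge, and C3 is left bare with a formal negative charge.

How far does H3 have to travel? Only from one atom to the atom next door. C3 and N5 are bonded to each other, so at the saddle point the reacting atoms C3, H3 and N5 form a ring of three atoms.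

Now you need an energy, and an energy needs a convention. Here it is, once: the level is B3LYP-D3(BJ)/def2-SVP in the gas phase and the energies are given in electronic energy, unless something else is named; a barrier is counted from the minimum at the reactant end of the path. The saddle point and the minima on both sides of it were optimised there, and every other level you will meet is a single point on those geometries.

What is open, then? How high is the barrier at the geometry's own level? Where does the product end lie? And how much does the barrier move when you change the level?

For the climb, the calculation gives a 105.0 kcal/mol barrier in electronic energy above the minimum at the reactant end of the path at B3LYP-D3(BJ)/def2-SVP in the gas phase. For the product end it gives a reaction energy of 87.8 kcal/mol in electronic energy between the minima at the two ends of the path at B3LYP-D3(BJ)/def2-SVP in the gas phase.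

Now turn to the closest relative among the other levels. The calculation then gives a 105.2 kcal/mol barrier in electronic energy above the minimum at the reactant end of the path at B3LYP/def2-SVP//B3LYP-D3(BJ)/def2-SVP in the gas phase. How do these two compare? At B3LYP-D3(BJ)/def2-SVP, in electronic energy, the D3(BJ) dispersion term moves the barrier, counted from the minimum at the reactant end of the path, by 0.2 kcal/mol, which counts as about the same.

Next level in line. The calculation gives a 103.3 kcal/mol barrier in electronic energy above the minimum at the reactant end of the path at M06-2X/def2-TZVP//B3LYP-D3(BJ)/def2-SVP in the gas phase, with a reaction energy of 84.3 kcal/mol in electronic energy between the minima at the two ends of the path at M06-2X/def2-TZVP//B3LYP-D3(BJ)/def2-SVP in the gas phase. Against the geometry's own level, going from B3LYP-D3(BJ)/def2-SVP to M06-2X/def2-TZVP//B3LYP-D3(BJ)/def2-SVP, in electronic energy in the gas phase, lowers the barrier, counted from the minimum at the reactant end of the path, by 1.7 kcal/mol.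

One level remains. The calculation gives a 102.3 kcal/mol barrier in electronic energy above the minimum at the reactant end of the path at ωB97M-V/def2-TZVP//B3LYP-D3(BJ)/def2-SVP in the gas phase, with a reaction energy of 82.7 kcal/mol in electronic energy between the minima at the two ends of the path at ωB97M-V/def2-TZVP//B3LYP-D3(BJ)/def2-SVP in the gas phase. And the shift this time? Going from B3LYP-D3(BJ)/def2-SVP to ωB97M-V/def2-TZVP//B3LYP-D3(BJ)/def2-SVP, in electronic energy in the gas phase, lowers the barrier, counted from the minimum at the reactant end of the path, by 2.7 kcal/mol.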